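`CC[C@H:6]1[CH2:3][C:4](C(F)(F)F)=[N:5]1>>CC/[CH:6]=[N:5]\[C:4](C(F)(F)F)=[CH2:3]`

`CO[C@@H:6]1[CH2:3][C:4](C(F)(F)F)=[N:5]1>>CO/[CH:6]=[N:5]\[C:4](C(F)(F)F)=[CH2:3]`

The two reactions drawn here belong to one class: read from left to right, each is a four-electron ring opening of a 1-azetine.

What stays the same in the ethyl member and the methoxy member is the ring: each reactant is a four-membered ring of three carbon atoms and one nitrogen atom, with one carbon-nitrogen double bond in it. Going round the ring, the methylene carbon C3 is joined to C4, C4 to N5 by the double bond, N5 to C6, and C6 back to C3. C4 bears a trifluoromethyl group outside the ring, and this group is the same in both members. In both reactions C3-C6 breaks and the ring opens there; no new bond forms between atoms that were apart. In the same step C3-C4 rises to a double bond, N5-C6 rises to a double bond, and C4-N5 drops to a single bond. The one group changed is the substituent on C6: an ethyl group in the ethyl member, a methoxy group, attached through its oxygen, in the methoxy member. C6 is itself an atom of the breaking bond, so the group sits directly on a reacting atom, one that loses its bond to C3. Each product is an open chain, with C3, C4, N5 and C6 in a row, a terminal methylene at C3, the trifluoromethyl group on C4 and the varied group on C6.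

For either member a barrier is the height above the reactant at its lowest located minimum; the energies in both media rest on the geometries optimised in the gas phase; gaps of 1.0 kcal/mol or less are left uncalled; the kind of energy and the level stay the same throughout: electronic energy, at B3LYP-D3(BJ)/def2-SVP. The ethyl member comes to a barrier of 37.7 kcal/mol in the gas phase, the methoxy member to one of 33.8 kcal/mol; the methoxy member's is the lower by 3.9 kcal/mol. The barriers in a conductor-like polarizable continuum model of toluene are 37.7 kcal/mol for the ethyl member and 33.9 kcal/mol for the methoxy member: the methoxy member has the lower one, by 3.8 kcal/mol. The ethyl member's barrier moves by 0.0 kcal/mol from the gas phase to the conductor-like model of toluene, the methoxy member's by +0.1 kcal/mol; with its sign, as the methoxy member's barrier less the ethyl member's, the gap reads -3.9 kcal/mol and then -3.8 kcal/mol: a move of 0.1 kcal/mol. With 399 pairs of 336 reactions of this class counted, a single barrier moves by a median of 0.2 kcal/mol, the gap of a pair by a median of 0.2 kcal/mol, signs left aside; eight of ten gaps keep within 0.5 kcal/mol; of the 266 pairs whose gap is called in the gas phase, the order is kept in the conductor-like model of toluene by 256, turned round by none and too close to call for 10; this pair is among those counted. Should a further pair of this class come up, the gap in the conductor-like model of toluene is estimated as the gap in the gas phase, plus or minus 0.5 kcal/mol in eight cases of ten; against a gap's 0.2 kcal/mol, a barrier's own median move is 0.2 kcal/mol: no more; none of these numbers says how accurate the continuum model is. The gap of this pair moves by 0.1 kcal/mol, which lies within the 0.5 kcal/mol of eight in ten; the methoxy member has the lower barrier in the gas phase and in the conductor-like model of toluene alike: the order holds.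

How often such an estimate holds was counted on some computed cases of the class; for further cases it may hold less often.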